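`C1CCC([C:8](=[O:9])[SiH3:4])C1`

What sits at the reacting atoms? C8 is a carbonyl carbon that bears a cyclopentyl ring and a silyl group, O9 is its carbonyl oxygen, and Si4 of the silyl group carries three hydrogens. The drawn reaction is `C1CCC([C:8](=[O:9])[SiH3:4])C1>>C1CCC([C:8][O:9][SiH3:4])C1`.

As drawn, from left to right, this step is a 1,2-shift of silicon from carbon to oxygen in an acylsilane.

What stands on each side? The left side is one molecule, the acylsilane. The right side is also one molecule, a carbene with a silyloxy group, in which O9 stands between C8 and Si4.

Which bonds change? Si4-O9 is new on the right, and Si4-C8 is gone. C8-O9, drawn double on the left, drops to a single bond.

What does that leave at C8 and O9? On the left C8 has three neighbours and O9 has one; on the right C8 has two and O9 has two. Neither atom bears a hydrogen on either side, and neither side carries a formal charge.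

Throughout this class one molecule becomes another; a reaction energy here is the product side's energy less the reactant side's, taken between the reactant and the product, each at its lowest located minimum; energies, geometries and harmonic frequencies alike come from B3LYP-D3(BJ)/def2-SVP, gas phase.

The electronic reaction energy of this step, 35.1 kcal/mol, becomes 34.7 kcal/mol with zero-point energy: the correction amounts to -0.4 kcal/mol.

Zero-point energy is what vibrations hold even at absolute zero; as many molecules leave as entered, and what changes is how stiff the vibrations are.

Taking every class together, over 14,077 computed steps in which one molecule becomes another, none larger than 26 non-hydrogen atoms, the median of the corrections is 0.0 kcal/mol and four in five fall between -0.9 kcal/mol and +1.8 kcal/mol; where no class is known, nothing is added to the electronic reaction energy; keep a margin of 1.8 kcal/mol.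

Counting this class alone, 105 steps give a median correction of -0.7 kcal/mol, four in five between -0.9 kcal/mol and -0.3 kcal/mol; this step's own correction lies inside that range.

With the class known, take 0.7 kcal/mol off a further step's electronic reaction energy to get the one with zero-point energy, with a margin of 0.4 kcal/mol, that range's farthest reach from its median; both margins are on the correction between the two kinds of energy, neither on the level's own error.

Worked on this step, the rule by the count of molecules keeps 35.1 kcal/mol; computed: 34.7 kcal/mol; 0.4 kcal/mol apart, inside the count's margin of 1.8 kcal/mol.

Worked with the class's median, 35.1 kcal/mol less 0.7 kcal/mol comes to 34.4 kcal/mol, 0.3 kcal/mol from the computed 34.7 kcal/mol, inside the class's margin of 0.4 kcal/mol; on this step the class's rule is the closer of the two. B3LYP-D3(BJ)/def2-SVP puts this step's electronic reaction energy too high: on the same geometries ωB97M-V/def2-TZVP gives +27.7 kcal/mol.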